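`c1c(ccc(c1)Cl)-c1n(-c2ccc(cc2Cl)Cl)nc(C(=O)N(C[CH:7]=[CH2:8])c2[c:3]cc([n+]([O-])c2)C)c1C`

The bonds to settle are C7-C3 and C8-C7 in `c1c(ccc(c1)Cl)-c1n(-c2ccc(cc2Cl)Cl)nc(C(=O)N(C[CH:7]=[CH2:8])c2[c:3]cc([n+]([O-])c2)C)c1C>>c1cc(-n2c(-c3ccc(cc3)Cl)c(C)c(C(=O)N3C[C@@H:7]([CH2:8])[c:3]4c3c[n+]([O-])c(C)c4)n2)c(Cl)cc1Cl`. As drawn, C7-C3 forms and no bond breaks, while C8-C7, double in the reactant, drops to a single bond.

The step is an attack of an aryl radical on an allyl group that makes a five-membered ring.

What sits on the reacting atoms? C3 is the radical centre of a six-membered ring, which also holds a positively charged nitrogen bearing a negatively charged oxygen, and a methyl group. The carbon next to C3 in that ring bears the amide nitrogen, and that nitrogen carries the methylene group joined to C7. C8 is the terminal methylene of the allyl group. In the product it is the radical centre, outside the new ring.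

How far apart are C7 and C3 at the transition state, and how much has C8-C7 stretched there? The reactant has C8-C7 of length 1.33 Å at the path's reactant end. The saddle point shows C7-C3 measuring 2.34 Å at the saddle and C8-C7 at 1.34 Å in the transition state.

What do these two bonds look like in the product? The optimised structure has a C7-C3 separation of 1.52 Å at the path's product end and C8-C7 at 1.48 Å in the path's last minimum.

How high is the barrier to this closure? For the energies, values are gas-phase electronic energy, counted from the minimum on the reactant side. Energies and coordinates come from OrbMol v2, a neural network potential. The computation yields a barrier that comes to 1.0 kcal/mol. The path was traced from one initial conformer.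

And how does the product compare with the reactant in energy? The step comes out with a reaction energy of -35.9 kcal/mol between the minima at either end. The potential imitates ωB97M-V/def2-TZVPD.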